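`C[C:2](CCC#N)([CH3:8])[N+:5](C)(C)[O-:1]`

The question: what happens at the bonds H8-O1, H8-C8 and C2-N5 in `C[C:2](CCC#N)([CH3:8])[N+:5](C)(C)[O-:1]>>C[C:2](CCC#N)=[CH2:8].C[N:5](C)[OH:1]`? As drawn, from left to right, this step is a Cope elimination. H8-O1 forms, while H8-C8 and C2-N5 break. H8 passes from C8 to O1. The reactant `C[C:2]([CH3:8])(CCC#N)[N+:5](C)(C)[O-:1]` is an amine oxide. N5 carries a formal positive charge and two methyl groups, and it is bonded to C2 and to O1, which carries a formal negative charge. C2 bears N5, C8, a further methyl group and a chain of two methylene units that ends in a cyano group. C8 is a methyl carbon, and H8 is one of its three hydrogens. One molecule gives two, and C2-N5 is the bond that separates them. C8-C2 rises to a double bond. That bond is the alkene of the nitrile `[CH2:8]=[C:2](C)CCC#N`, in which C8 is a terminal methylene carbon and C2 bears the methyl group and the chain. The other product, `C[N:5](C)[OH:1]`, is a neutral hydroxylamine in which O1 bears the former H8 and N5 bears two methyl groups. The geometries are those optimised in the gas phase, and a solvent model enters by single-point energies on them; every barrier here is an electronic energy at B3LYP-D3(BJ)/def2-SVP; barriers are heights above the reactant at its lowest located minimum. This step's barrier is 21.0 kcal/mol in a conductor-like polarizable continuum model of acetonitrile and 20.2 kcal/mol in the SMD (solvation model based on density) continuum model of acetonitrile, and the shift is -0.8 kcal/mol. Among the steps counted for the class, 77 in all, the median of the shifts is -1.2 kcal/mol, and -1.6 kcal/mol to -0.8 kcal/mol is the span of eight in ten; this step does not belong to those counted and lies at the upper edge of that span. When a further step of the class is taken up, its barrier in the conductor-like model of acetonitrile less 1.2 kcal/mol stands for the one in the SMD model of acetonitrile; the margin on that is 0.4 kcal/mol, the farthest that the span runs from its median; such a margin leaves each model's own error aside. Taking this step as the case, 21.0 kcal/mol less 1.2 kcal/mol is 19.8 kcal/mol; the calculation in the SMD model of acetonitrile gives 20.2 kcal/mol, a distance of 0.4 kcal/mol, inside the margin; with nothing taken off the gap would be 0.8 kcal/mol. On the same geometries the more reliable ωB97M-V/def2-TZVP puts this step's gas-phase barrier 9.6 kcal/mol higher than B3LYP-D3(BJ)/def2-SVP does.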